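`Cl[C:5]#[N+:4][O-:2].C/[CH:9]=[N:7]/C>>C[C@@H:9]1[O:2][N:4]=[C:5](Cl)[N:7]1C`

`[CH:5]#[N+:4][O-:2].C/[CH:9]=[N:7]/C>>C[C@@H:9]1[O:2][N:4]=[CH:5][N:7]1C`

Taken from left to right as drawn, the one reaction is a 1,3-dipolar cycloaddition of a nitrile oxide to an imine and so is the other.

The single change between the two structures is the group on C5: a chlorine atom in the chloro member, a hydrogen atom in the hydrogen member. On the left-hand side of each reaction stand two molecules: the nitrile oxide, with C5 triple-bonded to N4 and N4 bonded to O2, and the imine, with N7 double-bonded to C9 and a methyl group on each of these two atoms. On the right-hand side stands one five-membered ring, running O2, N4, C5, N7, C9. The new bonds are C5-N7 and O2-C9. No link between two atoms is gone. N7-C9 drops to a single bond, and C5-N4, triple on the left, is a double bond on the right. On the left, the changed group sits on C5 of the nitrile oxide; on the right, it sits on C5 of the ring, between N4 and N7. On both sides it stands directly on an atom whose bonds change.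

One definition serves both members: right-hand side less left-hand side, taken between the separate, relaxed molecules of the two sides; the structures of reactants and products were optimised once, at B3LYP-D3(BJ)/def2-SVP, and their harmonic frequencies come from that level too; two reaction energies within 1.0 kcal/mol of each other are too close to call; otherwise the more negative one is named as the lower; the level B3LYP-D3(BJ)/def2-SVP and the gas phase are common to the four reaction energies; the conditions behind a free energy are an ideal gas at 1 atm for each molecule, and 298.15 K; where two molecules become one, the free motion of two is traded for vibration in one, and the entropy so lost puts the reaction energy in free energy above the electronic one. The chloro member's reaction energy in electronic energy amounts to -50.5 kcal/mol, the hydrogen member's to -40.4 kcal/mol: the chloro member is lower in reaction energy by 10.1 kcal/mol. The reaction energies in free energy are -31.8 kcal/mol (the chloro member) and -23.6 kcal/mol (the hydrogen member), so that the chloro member lies 8.2 kcal/mol lower. Run the hydrogen member's reaction forwards and the chloro member's backwards, on paper: the energy of that exchange is the hydrogen member's reaction energy less the chloro member's. The step from electronic energy to free energy changes the reaction energy of the chloro member by +18.7 kcal/mol and that of the hydrogen member by +16.8 kcal/mol; that takes the difference from +10.1 kcal/mol to +8.2 kcal/mol: a change of 1.9 kcal/mol. The count for this class covers 79 pairs built from 66 reactions: this change of the kind of energy shifts a reaction energy by 17.2 kcal/mol and the difference within a pair by 0.8 kcal/mol, median sizes; in eight pairs out of ten the difference changes by at most 1.9 kcal/mol; 66 pairs can be ranked in electronic energy, and in free energy the ranking is unchanged in 57, reversed in none and lost, as too close, in 9; that count includes this pair. If a further pair from the class is to be judged, carry the difference in electronic energy over unchanged; eight times out of ten the difference in free energy lies within 1.9 kcal/mol of that; the lower member stays the lower in 57 of 66 pairs that can be ranked; one reaction energy alone shifts by 17.2 kcal/mol in the median, at least double the 0.8 kcal/mol of a difference; whether the harmonic treatment is right in itself, these counts do not say. Carried over unchanged, this pair's difference would be off by 1.9 kcal/mol, within the 1.9 kcal/mol allowed; the ranking is the same both times: the chloro member lies lower in electronic energy and in free energy.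

How often such an estimate holds was counted on some computed cases of the class; for further cases it may hold less often.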